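Which bonds does the step `C1CC1[N+:1](=[CH2:6])[O-:4].C[CH:8]=[O:3]>>C[C@H:8]1[O:4][N:1](C2CC2)[CH2:6][O:3]1` make and break, and what stands at its reacting atoms?

The step drawn here, read from left to right, is a 1,3-dipolar cycloaddition of a nitrone to a carbonyl group.

Two bonds form, C6-O3 and O4-C8, and C6-N1 and O3-C8 each drop to a single bond. On the left stand two molecules. The nitrone `[CH2:6]=[N+:1]([O-:4])C1CC1` carries a cyclopropyl group on N1, a methylene end C6 double-bonded to N1, and O4 on N1, with a negative formal charge on O4 and a positive one on N1. Acetaldehyde `C[CH:8]=[O:3]` has its carbonyl carbon C8, bearing a methyl group and a hydrogen, double-bonded to O3. On the right stands one molecule, `C[C@@H:8]1[O:3][CH2:6][N:1](C2CC2)[O:4]1`, a saturated five-membered ring running C8, O4, N1, C6, O3 and back to C8. The formal charges are gone, and N1 is a neutral nitrogen bonded to O4, C6 and the cyclopropyl group. C6 is a methylene between N1 and O3, and C8 is a stereocentre bearing the methyl group, a hydrogen, O3 and O4, with one configuration drawn.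

The comparison is of electronic energies in the gas phase; the two levels differ in how the energy is computed, not in the structures: the geometries are those of B3LYP-D3(BJ)/def2-SVP; reaction energies are differences between the separate, relaxed molecules of the two sides.

This step's reaction energy is -15.1 kcal/mol at B3LYP/def2-SVP and -19.3 kcal/mol at B3LYP-D3(BJ)/def2-SVP; that is a shift of -4.2 kcal/mol.

For this class (36 counted steps), the median shift is -6.6 kcal/mol and eight of ten fall between -7.4 kcal/mol and -5.2 kcal/mol; among those counted, this step lies over that span.

With a further step of this class in hand, the estimate of the reaction energy at B3LYP-D3(BJ)/def2-SVP is the value at B3LYP/def2-SVP less 6.6 kcal/mol, usually to within 1.4 kcal/mol, that span's farthest reach from its median; that margin is on the change of level alone.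

For this step the rule yields -15.1 kcal/mol less 6.6 kcal/mol, that is -21.7 kcal/mol, against -19.3 kcal/mol at B3LYP-D3(BJ)/def2-SVP; the difference, 2.4 kcal/mol, is outside the margin.

How often such an estimate holds was counted on some computed cases of the class; for further cases it may hold less often.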